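Let us look at what sits around the reacting atoms in `C1COC(C[C:2](=[O:5])[CH2:4][SiH3:3])O1>>C1COC(C[C:2]([O:5][SiH3:3])=[CH2:4])O1`. C4 is a methylene carbon that bears the silyl group, and Si3 carries only hydrogens besides. C4 is bonded to the carbonyl carbon C2, and O5 is the carbonyl oxygen. C2 also carries a chain of one methylene that leads to a ring. That ring holds five atoms, two of them oxygen, and it takes no part in the bonds that change. On the right of the board, Si3 sits on O5, and C4 has become a methylene end on C2. Two bonds are at stake: Si3-O5 forms and Si3-C4 breaks. Alongside them, C2-O5 drops to a single bond and C4-C2 rises to a double bond.

The step drawn here, read from left to right, is a 1,3-shift of a silyl group from carbon to oxygen.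

What would we say from the drawing alone? The forecaster reasoned that silicon could expand its coordination. It expected Si3-O5 to change before Si3-C4, since silicon would tolerate a fifth ligand. It also expected one continuous stage with no intermediate on the way. The forecaster reasoned that the new silicon-oxygen bond would outweigh the lost silicon-carbon bond, so the step should run downhill. The forecaster concluded that a downhill path with a single saddle should have a central transition state. The forecaster argued that bridging Si3 between C4 and O5 would cost energy, and that this cost would set the barrier.

Now we follow the atoms along the path. Energies are given in electronic energy at B3LYP-D3(BJ)/def2-SVP in the gas phase, unless something else is named, and a barrier is counted from the minimum at the reactant end of the path. Bond orders are Wiberg bond orders in the IAO basis. Here we watch Si3 between O5 and C4: 51% into the stretch of the path in which the bonds change, the electronic energy at B3LYP-D3(BJ)/def2-SVP in the gas phase stands at 29.8 kcal/mol above the minimum at the reactant end of the path; Si3-O5 is 2.01 Å long (bond order 0.33), Si3-C4 is 2.16 Å long (0.58).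

Where does the transition state lie? The transition state lies at 60% of the stretch of the path in which the bonds change. The blind forecast that the transition state would be central holds: judged by how far the bond changes have come at the transition state, 55% on average (under 40% early, over 60% late), the transition state is central; the per cent of the stretch says where it lies on the way, which is another measure.

And do Si3-O5 and Si3-C4 change together or one after the other? Si3-C4 and Si3-O5 are about equally far along at the transition state. Si3-O5 reaches half of its change at 57% of the stretch of the path in which the bonds change, and Si3-C4 reaches half of its change at 58% of that stretch. The blind forecast that Si3-O5 would change before Si3-C4 along the path stays open: the calculation does not settle it. Turning to the shape of the path, the forecast that the path would run in one stage holds: along the path the bonds change in one stage.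

Next we return to Si3-C4 and Si3-O5: 75% into the stretch of the path in which the bonds change, the electronic energy at B3LYP-D3(BJ)/def2-SVP in the gas phase stands at 26.6 kcal/mol above the minimum at the reactant end of the path; Si3-O5 is 1.84 Å long (bond order 0.60), Si3-C4 is 2.41 Å long (0.18). The point at 75% of that stretch is not the path's end: its energy stands 31.4 kcal/mol above the minimum at the product end of the path. The calculation gives a reaction energy in electronic energy between the minima at the two ends of the path at B3LYP-D3(BJ)/def2-SVP in the gas phase that comes to -4.8 kcal/mol.

How high is the barrier? We get a 27.5 kcal/mol barrier in electronic energy above the minimum at the reactant end of the path at ωB97M-V/def2-TZVP//B3LYP-D3(BJ)/def2-SVP in the gas phase. Beside it stands a 31.9 kcal/mol barrier in electronic energy above the minimum at the reactant end of the path at B3LYP-D3(BJ)/def2-SVP in the gas phase. The blind forecast of 28.0 kcal/mol for the barrier in electronic energy above the minimum at the reactant end of the path at B3LYP-D3(BJ)/def2-SVP in the gas phase lies 3.9 kcal/mol under the calculated value.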